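`CC/[CH:7]=[CH:4]/[C:1](C)(C)[O:2][C:3](C(F)(F)F)=[NH:8]`

C1 carries two methyl groups and is bonded to O2, and it sits next to the alkene carbon C4. C7, the other alkene carbon, carries an ethyl group. O2 leads on to C3, which holds a trifluoromethyl group and a double bond to N8, and N8 carries one hydrogen. So the nitrogen end of the imidate and the ethyl-bearing end of the alkene are one pair of atoms to watch, and the carbon with the two methyl groups and its oxygen are the other. The step as drawn runs `CC/[CH:7]=[CH:4]/[C:1](C)(C)[O:2][C:3](C(F)(F)F)=[NH:8]>>CC[C@@H:7]([CH:4]=[C:1](C)C)[NH:8][C:3](C(F)(F)F)=[O:2]`.

The step drawn here, read from left to right, is a [3,3]-sigmatropic rearrangement of an allylic imidate to an amide (the Overman type).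

On the right, N8 is bonded to C7, C3 is a carbonyl carbon holding O2, and the alkene now lies between C1 and C4, with C7 drawn as a stereocentre. N8-C7 forms and O2-C1 breaks. C3-O2 rises to a double bond and N8-C3 drops to a single bond, while C1-C4 rises to a double bond and C4-C7 drops to a single bond. C3 stays bonded to both O2 and N8 on both sides of the drawing, and the trifluoromethyl group, the two methyl groups and the ethyl group all stay on their carbons. The atoms involved are C1, O2, C3, N8, C7 and C4, and at the transition state the reacting atoms form a ring of six atoms, a chair in the calculation.

Numbers need a footing. What follows is electronic energy at B3LYP-D3(BJ)/def2-SVP in the gas phase, with each barrier counted from the minimum at the reactant end of the path, wherever nothing else is named. The bond orders are of Wiberg's kind, in the IAO basis.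

Keep an eye on N8-C7 and O2-C1: once 24% of the stretch of the path in which the bonds change lies behind, the electronic energy at B3LYP-D3(BJ)/def2-SVP in the gas phase has come to 21.0 kcal/mol above the minimum at the reactant end of the path; N8-C7 measures 2.51 Å (bond order 0.08), O2-C1 measures 1.84 Å (0.51).

Where does the transition state lie? The transition state comes at 44% of the stretch of the path in which the bonds change. N8-C7 and O2-C1 are the two bonds to read there: once 44% of the stretch of the path in which the bonds change lies behind, the electronic energy at B3LYP-D3(BJ)/def2-SVP in the gas phase has come to 23.8 kcal/mol above the minimum at the reactant end of the path; N8-C7 measures 2.31 Å (bond order 0.23), O2-C1 measures 2.10 Å (0.27). For this transition state the calculation arrives at a barrier of 23.8 kcal/mol above the minimum at the reactant end of the path, in electronic energy at B3LYP-D3(BJ)/def2-SVP in the gas phase. Beside it stands a barrier of 29.8 kcal/mol above the minimum at the reactant end of the path, in electronic energy at ωB97M-V/def2-TZVP//B3LYP-D3(BJ)/def2-SVP in the gas phase.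

How far have the two bonds come there? Early or late is judged here by the bond orders: on average the two forming and breaking bonds have come 46% of their way at the transition state (early under 40%, late over 60%), which makes it central; the place on the way, in per cent of the stretch, is a second measure. Which of them stands further along at that transition state? At the transition state, O2-C1 is further along than N8-C7. Do N8-C7 and O2-C1 change together or one after the other? Along the path N8-C7 lags behind O2-C1. O2-C1 reaches half of its change at 31% of the stretch of the path in which the bonds change, and N8-C7 reaches half of its change at 65% of that stretch. Along the path the bonds change in one stage.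

Look again at N8-C7 and O2-C1: once 98% of the stretch of the path in which the bonds change lies behind, the electronic energy at B3LYP-D3(BJ)/def2-SVP in the gas phase has come to 3.1 kcal/mol above the minimum at the reactant end of the path; N8-C7 measures 1.60 Å (bond order 0.86), O2-C1 measures 2.51 Å (0.02).

At 98% of that stretch the path is not yet at its end: the energy there lies 22.3 kcal/mol above the minimum at the product end of the path. The step has a reaction energy of -19.2 kcal/mol between the minima at the two ends of the path, in electronic energy at B3LYP-D3(BJ)/def2-SVP in the gas phase.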